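The bonds to be made and broken belong to this reaction: `c1cc(C[N:3]2CC[C@H](c3c(C2)cccc3)Cc2ccccc2)ccc1F.C[CH2:8][Br:2]>>C[CH2:8][N@@+:3]1(Cc2ccc(F)cc2)CC[C@@H](Cc2ccccc2)c2ccccc2C1.[Br-:2]`. N3-C8 forms and C8-Br2 breaks. In the reactants, N3 is a ring nitrogen of the substrate with three bonds to carbon, one of them to the fluorobenzyl group, and C8 is the methylene carbon of the bromoethane, bonded to Br2. In the products, N3 has four bonds to carbon and a formal positive charge, and Br2 stands alone as bromide. What happens here is a substitution of halide by a tertiary amine.

How high is the saddle point of this step? Which kind of energy does that height belong to, and from where is it counted?

The height comes with a convention: gas-phase electronic energy is meant, counted from the separated molecules, save where noted. Structures and energies were taken from a neural network potential, OrbMol v2. In the calculation the step has a 23.6 kcal/mol barrier, in electronic energy, above the separated molecules. The barrier belongs to one starting conformer.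

What does the kind of energy do to that number? Free energy is the next kind on hand, and it brings in the low modes. The treatment of low modes after Grimme gives each vibration an entropy between that of a harmonic oscillator and that of a free rotor, closer to the rotor the softer the vibration, while zero-point energy and enthalpy stay harmonic. Free energy (1 atm, 298 K, Grimme's treatment of low modes) instead of electronic energy raises the barrier measured from the separated molecules by 14.3 kcal/mol. The computed free-energy figure is a 37.9 kcal/mol barrier, in free energy, above the separated molecules.

From where is the count made? The reactants can be taken as two separate molecules or as the pair that they form. Counting from the complex of the two partners instead of the separate molecules adds 7.1 kcal/mol to the electronic barrier. The same saddle point carries a 30.7 kcal/mol barrier, in electronic energy, above the two partners' complex. Beside it stands a 31.9 kcal/mol barrier, in free energy, above the complex of the two partners. The potential was fitted to ωB97M-V/def2-TZVPD.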